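Begin with the ring of atoms in which the bonds change, and read it off the step as drawn: `C[N-:7][N+:9]#[C:4]C(F)(F)F.c1coc([CH:8]=[O:3])n1>>C[N:7]1[N:9]=[C:4](C(F)(F)F)[O:3][C@@H:8]1c1ncco1`. The step drawn here, read from left to right, is a 1,3-dipolar cycloaddition of a nitrile imine to a carbonyl group.

What are you looking at on the left? The first molecule, `C[N-:7][N+:9]#[C:4]C(F)(F)F`, has three of its atoms in a row: N7, N9 and C4. N7 bears the formal negative charge and a methyl group, N9 bears the formal positive charge, and a trifluoromethyl group sits on C4. And the second molecule? You can read `c1coc([CH:8]=[O:3])n1` as an aldehyde: C8 is the carbonyl carbon, O3 is its oxygen, and C8 is attached to a five-membered oxazole ring, at the carbon between that ring's oxygen and nitrogen.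

What stands on the right? One molecule, `C[N:7]1[N:9]=[C:4](C(F)(F)F)[O:3][C@@H:8]1c1ncco1`, carrying a new five-membered ring made of N7, N9, C4, O3 and C8, and with formal charges nowhere in it.

Which bonds are new? The negative end of the row, N7, takes the carbonyl carbon: N7-C8 forms. The other end, C4, takes the carbonyl oxygen: C4-O3 forms. And which bonds are gone? You will find one bond of each multiple link missing. O3-C8, a double bond on the left, drops to a single bond. C4-N9 is drawn triple on the left and double on the right. Look finally at C8: on the right you see it drawn as a stereocentre, with one configuration given.

Geometries, harmonic frequencies and energies are all computed at B3LYP-D3(BJ)/def2-SVP in the gas phase; the class is one in which two molecules become one; both reaction energies are differences between the separate, relaxed molecules of the two sides, product side less reactant side. This step has an electronic reaction energy of -51.0 kcal/mol; with zero-point energy it stands at -46.8 kcal/mol: a correction of +4.2 kcal/mol. Zero-point energy is what vibrations hold even at absolute zero; two molecules end as one, so free motion has turned into further vibrations, and the product side holds more zero-point energy. Taking every class together, over 22,029 computed steps in which two molecules become one, none larger than 28 non-hydrogen atoms, the corrections centre on a median of +4.5 kcal/mol, with four in five between +3.4 kcal/mol and +5.6 kcal/mol; so a step of no known class is estimated by its electronic reaction energy plus 4.5 kcal/mol, with 1.1 kcal/mol as the margin. That margin comes from the classes counted, most of them cycloadditions, and holds less often outside them. +5.2 kcal/mol is the median correction of 67 counted steps of this one class; four in five of them lie from +4.2 kcal/mol to +6.3 kcal/mol; this step's own correction lies at the lower end of that range. The reaction energy with zero-point energy of a further step of this class is estimated by its electronic reaction energy plus 5.2 kcal/mol, the margin being 1.1 kcal/mol, that range's farthest reach from its median; what the margin covers is the correction's spread, not the error of a reaction energy. Here the rule by the count of molecules yields -46.5 kcal/mol and the calculation -46.8 kcal/mol: a gap of 0.3 kcal/mol, inside that rule's margin of 1.1 kcal/mol. The class's rule, worked likewise: -51.0 kcal/mol plus 5.2 kcal/mol gives -45.8 kcal/mol, 1.0 kcal/mol from the computed -46.8 kcal/mol, inside the class's margin of 1.1 kcal/mol; of the two the rule by the count of molecules lands nearer.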